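The case under discussion is `n1nc(oc1C)-c1nc2n(c(c(C[CH:5]=[CH2:3])c(OC)n2)C)c1.[N+:1](#[C:9]c1ccc(F)cc1)[O-:4]>>c12nc(-c3oc(C)nn3)cn2c(C)c(c(n1)OC)C[C@H:5]1[O:4][N:1]=[C:9]([CH2:3]1)c1ccc(cc1)F`. This is a cycloaddition of a nitrile oxide to a terminal alkene.

The structures as drawn show what flanks the reacting atoms. In the substrate, C3 is a terminal methylene end, while C5 bears one hydrogen and a methylene link to the fused ring system. That link joins a ring carbon standing between a carbon with a methoxy group and a carbon with a methyl group. In the fluorophenyl nitrile oxide, C9 carries the fluorophenyl ring, and N1 stands between C9 and O4. N1 bears a formal positive charge, and O4 a formal negative one.

Two bonds form: C3-C9 and C5-O4. C3-C5 becomes single, and C9-N1 is drawn as triple in the reactant and as double in the product. The product carries a new five-membered ring.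

The structures leave several matters open. How long are the two new bonds at the saddle point, and which has come further? What has become of the bonds present in the reactants? Which partner gives up charge? Behind both geometries and energies stands OrbMol v2 (a neural network potential). The potential was built to copy ωB97M-V/def2-TZVPD. A small network trained on like steps at the potential's target DFT level corrected both geometries and energies.

The transition state has lengths of 2.19 Å for C3-C9 and 2.28 Å for C5-O4 in the transition state. The product has a C3-C9 distance of 1.51 Å at the path's end and a C5-O4 distance of 1.44 Å at the product end of the path.

Turning to the bonding, GFN2-xTB provided charges and Wiberg bond orders. The two new bonds carry a bond order of 0.26 for C3-C9 at the saddle and a bond order of 0.18 for C5-O4. Alongside these, the computation shows a bond order of 1.70 for C3-C5, a bond order of 2.06 for C9-N1 and a bond order of 1.38 for N1-O4.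

As for the direction of charge flow, the substrate has given up electron density at the transition state, and the fluorophenyl nitrile oxide has taken up electron density at the saddle point.

Energies remain to be considered. On the energies, numbers mean gas-phase electronic energy, counted from the partners' complex. How high does the barrier lie, and where does the step finish? The calculation gives a barrier of 17.8 kcal/mol. The step as drawn carries a reaction energy of -46.9 kcal/mol from one end of the path to the other. The barrier is counted from a single conformer and arrangement of the partners, and a lower one may exist.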